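Take `CS[C:3](=[S:1])[O:5][c:7]1ccccc1-c1ccncc1>>CS[C:3]([S:1][c:7]1ccccc1-c1ccncc1)=[O:5]`: the bond C7-S1 has to be made and the bond C7-O5 has to be broken. As drawn, from left to right, this step is a 1,3 shift of an aryl group from oxygen to sulfur in O-aryl thiono compounds. The molecule on the left is built around one carbon, C3, which carries three atoms: S1 by a double bond, O5 by a single bond, and the sulfur of a methylthio group by a single bond. S1 is a terminal atom, with C3 as its sole neighbour. O5 is the bridge between C3 and the aromatic part, and it holds two single bonds, one to C3 and one to C7. C7 is a carbon of a benzene ring, and it bears no hydrogen. Its two ring neighbours differ: one bears a plain hydrogen, and the other bears a pyridine ring, joined through the pyridine carbon opposite the ring nitrogen. The reacting carbon of the aryl group thus has a second ring directly beside it. No atom in the molecule carries a formal charge. In the product, S1 is the bridge, with single bonds to C7 and C3. C3-S1 drops to a single bond, and O5-C3 rises to a double bond. O5 is now a terminal carbonyl oxygen, with C3 as its sole neighbour. One level throughout, B3LYP-D3(BJ)/def2-SVP, geometries and harmonic frequencies included; 298.15 K, an ideal gas at 1 atm; in this class one molecule passes through the saddle point; each barrier is taken from the reactant at its lowest located minimum. To the electronic barrier are added the changes in zero-point energy and thermal enthalpy and the entropy term, which is minus the temperature times the change in entropy. A correction of -2.0 kcal/mol leads from this step's barrier of 41.6 kcal/mol in electronic energy to 39.6 kcal/mol in free energy. Taken alone the entropy term amounts to -0.2 kcal/mol; with one molecule, translation is kept and rotation nearly so, and what changes is vibration. -1.1 kcal/mol is the median correction over 253 of the class's steps, and -1.8 kcal/mol to -0.4 kcal/mol holds four in five of them; the step told here lies under that range. Once 1.1 kcal/mol was taken off, the electronic barrier came within the margin, 0.7 kcal/mol, of the barrier in free energy in at least four of five counted steps; estimate a further step likewise. On this step the rule predicts 40.5 kcal/mol, the calculation finds 39.6 kcal/mol, 0.9 kcal/mol away, outside the margin.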